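Two bonds have to be made in `[CH:4]#[N+:6][CH2-:7].CS[C:3](C)=[CH2:8]>>CS[C@@:3]1(C)[CH:4]=[N:6][CH2:7][CH2:8]1`: C4-C3 and C7-C8. As drawn, from left to right, this step is a 1,3-dipolar cycloaddition of a nitrile ylide to an alkene. Nothing on the drawing breaks outright. The bonds that give ground as drawn are the double bond of the alkene and the triple bond of the ylide: C3-C8 drops to a single bond, and C4-N6 to a double bond.

Start with the three-atom partner. The ylide `[CH:4]#[N+:6][CH2-:7]` is a chain of C4, N6 and C7. C4 carries one hydrogen and is tied to N6 by a triple bond. N6 has the formal positive charge and a single bond on to C7. C7 is a methylene end with the formal negative charge. The two carbons at the ends of this chain, C4 and C7, are the atoms that take on new partners.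

The alkene `CS[C:3](C)=[CH2:8]` brings the other two atoms. C8 is a bare methylene end with two hydrogens. C3, the other alkene carbon, has no hydrogen: it carries a methyl group and a methylthio group, a sulfur atom with a methyl of its own.

Now pair the ends. As drawn, the hydrogen-bearing end of the ylide, C4, joins the substituted alkene carbon C3, and the methylene end C7 joins the methylene end C8. Three atoms come from the ylide and two from the alkene, so a ring closes.

The product `CS[C@@:3]1(C)[CH:4]=[N:6][CH2:7][CH2:8]1` is a neutral five-membered ring of C3, C4, N6, C7 and C8, with a carbon-nitrogen double bond in place of the triple bond of the ylide and both formal charges gone. C3 now bears its methyl group, its methylthio group, C4 and C8, and is drawn as a stereocentre of one configuration.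

Geometries from B3LYP-D3(BJ)/def2-SVP; on them electronic energies in the gas phase, barriers from the separated molecules. 5.3 kcal/mol at B3LYP-D3(BJ)/def2-SVP, 7.2 kcal/mol at B3LYP-D3(BJ)/def2-TZVP: this step's barrier moves by +1.9 kcal/mol between the two. Among the 102 steps of its class computed alike the median move is +1.8 kcal/mol; between +1.4 kcal/mol and +2.2 kcal/mol lie eight of ten: this step lies inside that span. A next step of this class computed alike: its barrier at B3LYP-D3(BJ)/def2-SVP plus the class's median, give or take 0.4 kcal/mol, is what to expect at B3LYP-D3(BJ)/def2-TZVP: it held in eight of ten or more of these steps. On this step itself 5.3 kcal/mol with the median added gives 7.1 kcal/mol, 0.1 kcal/mol from the 7.2 kcal/mol at B3LYP-D3(BJ)/def2-TZVP: within that allowance.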